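The forecaster's first thought on seeing `COCc1ccc[n:8][c:3]1[N:2]=[N+:1]=[N-:9]>>COCc1ccc[n:8]2[c:3]1[n:2][n:1][n:9]2` was that the pyridine nitrogen N8 would attack the terminal azide nitrogen N9.

What do the structures themselves say? N8 belongs to the six-membered ring and is joined to C3. C3 carries the azide chain through N2, the chain runs on through N1, and it ends at N9. The other ring carbon next to C3 bears a methoxymethyl group. On the right of the arrow, N9 is bonded to both N1 and N8, so the bond N8-N9 forms and the chain is tied back onto the ring. The product has a five-membered ring fused to the six-membered one. The step drawn here, read from left to right, is an azide-tetrazole ring closure.

What should the closure cost? The forecaster reasoned that the price would lie in the loss of azide linearity and in the reorganization of pi electrons across the azide and the pyridine ring. It expected the return to come from a new sigma bond and a tetrazole ring. The forecaster thought N8 no strong nucleophile, and it thought N9 no strong electrophile. It concluded that the barrier should reflect that weak pairing.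

How long should the forming bond be at the saddle point? The forecaster pictured the azide turned toward N8 in the open form, with N9 already close by. It reasoned that the saddle point should lie between that starting distance and the length of the finished tetrazole bond.

What should the transition state look like? The forecaster pictured the azide substantially bent at that point. It assumed that the reorganization of the pi electrons would still be incomplete. It concluded that the transition state would be central.

Now the height of the climb. In the calculation, energies are given in electronic energy at ωB97M-V/def2-TZVP//B3LYP-D3(BJ)/def2-SVP in the gas phase, unless something else is named, and a barrier is counted from the minimum at the reactant end of the path. The barrier in electronic energy above the minimum at the reactant end of the path in the gas phase, always with the saddle point and the minima on both sides as optimised at B3LYP-D3(BJ)/def2-SVP, comes to 19.6 kcal/mol at B3LYP-D3(BJ)/def2-SVP, 20.5 kcal/mol at M06-2X/6-31G(d), 19.2 kcal/mol at PBE0-D3(BJ)/def2-TZVP, 21.0 kcal/mol at ωB97X-D/def2-TZVP and 19.3 kcal/mol at ωB97M-V/def2-TZVP. The blind forecast of 22.0 kcal/mol for the barrier in electronic energy above the minimum at the reactant end of the path at ωB97M-V/def2-TZVP//B3LYP-D3(BJ)/def2-SVP in the gas phase came out 2.7 kcal/mol too high.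

And the step as a whole? Across it, the calculation gives a reaction energy of -5.6 kcal/mol in electronic energy between the minima at the two ends of the path at ωB97M-V/def2-TZVP//B3LYP-D3(BJ)/def2-SVP in the gas phase.

How does the path run? Along the path the bonds change in one stage. The saddle point has a single imaginary frequency of 266i cm-1. The optimised structure there has an N8-N9 distance of 2.00 Å at the transition state. The forecast of 1.95 Å for N8-N9 came out 0.05 Å too short, which counts as a hit. The path ends with an N8-N9 distance of 1.35 Å at the product end of the path.

Now the electrons. Bond orders are Wiberg bond orders in the IAO basis and charges are IAO charges, at B3LYP-D3(BJ)/def2-SVP. The ring nitrogen goes from a charge of -0.31 e on N8 at the reactant end of the path to a charge of -0.18 e on N8 at the transition state. The end of the chain goes from a charge of -0.13 e on N9 at the reactant end of the path to a charge of -0.07 e on N9 at the transition state.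

How far have the bonds come at the saddle point? The three changing bonds show a bond order of 0.44 for N8-N9, a bond order of 1.17 for C3-N2 and a bond order of 2.10 for N1-N9. N8-N9 has covered 36% of the way to its product bond order. As to the look of the saddle point, the blind forecast that the transition state would be central does not hold: this is an early transition state.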